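`COc1cccc([C:5]#[CH:6])c1.C[S:4][OH:9]`

Notes to self on what "the barrier" means for this one. Reading the structures: C5 carries the aryl ring, with a methoxy group meta to the alkyne, and C6 at the other end of the triple bond carries a hydrogen and nothing else. In the other partner S4 holds a methyl group and O9, and O9 holds H9. The whole change as drawn: `COc1cccc([C:5]#[CH:6])c1.C[S:4][OH:9]>>COc1cccc([C:5](=[CH2:6])[S@@:4](C)=[O:9])c1`. Two bonds form, C6-H9 and C5-S4, and O9-H9 breaks. C6-C5 is drawn triple on the left and double on the right, and S4-O9 goes from single to double. The step drawn here, read from left to right, is a syn addition of a sulfenic acid to an alkyne over five centres, giving the vinyl sulfoxide.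

There is one saddle point here, but several honest ways to quote its height. Which kind of energy is being quoted? Which zero is it counted from? How far apart do the numbers sit once those two choices change?

The convention for these notes: unless something else is named, an energy here is an electronic energy at ωB97M-V/def2-TZVP on geometries from B3LYP-D3(BJ)/def2-SVP in the gas phase, and a barrier is counted from the separated molecules. So the plain number comes first, and the calculation places the saddle point at a barrier of 12.0 kcal/mol in electronic energy above the separated molecules at ωB97M-V/def2-TZVP//B3LYP-D3(BJ)/def2-SVP in the gas phase. Now go through the kinds of energy one at a time. Zero-point energy comes next, with a barrier of 10.3 kcal/mol in electronic energy with zero-point energy above the separated molecules at ωB97M-V/def2-TZVP//B3LYP-D3(BJ)/def2-SVP in the gas phase. Enthalpy gives a barrier of 9.8 kcal/mol in enthalpy above the separated molecules at ωB97M-V/def2-TZVP//B3LYP-D3(BJ)/def2-SVP in the gas phase. Free energy gives a barrier of 22.2 kcal/mol in free energy (harmonic, 1 atm) above the separated molecules at ωB97M-V/def2-TZVP//B3LYP-D3(BJ)/def2-SVP in the gas phase.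

Grimme's treatment puts each vibration's entropy between that of a harmonic oscillator and that of a free rotor, nearer the rotor the softer the vibration, while zero-point energy and enthalpy stay harmonic. That treatment brings a barrier of 23.3 kcal/mol in free energy (low modes after Grimme, 1 atm) above the separated molecules at ωB97M-V/def2-TZVP//B3LYP-D3(BJ)/def2-SVP in the gas phase.

The last switch is the standard state. Harmonic free energy then stands at a barrier of 20.3 kcal/mol in free energy (harmonic, 1 M) above the separated molecules at ωB97M-V/def2-TZVP//B3LYP-D3(BJ)/def2-SVP in the gas phase. With the low modes after Grimme the entry is a barrier of 21.4 kcal/mol in free energy (low modes after Grimme, 1 M) above the separated molecules at ωB97M-V/def2-TZVP//B3LYP-D3(BJ)/def2-SVP in the gas phase.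

Everything so far has the separated molecules as its zero. The other zero is the complex that the two partners form, the minimum at the reactant end of the path. Counted from there, the calculation has a barrier of 20.0 kcal/mol in electronic energy above the complex of the two partners at ωB97M-V/def2-TZVP//B3LYP-D3(BJ)/def2-SVP in the gas phase. In free energy the same complex gives a barrier of 19.1 kcal/mol in free energy (harmonic, 1 atm) above the complex of the two partners at ωB97M-V/def2-TZVP//B3LYP-D3(BJ)/def2-SVP in the gas phase.

How far apart do the two zeros lie? Counted from the complex of the two partners the barrier in electronic energy at B3LYP-D3(BJ)/def2-SVP in the gas phase is 10.4 kcal/mol higher than counted from the separated molecules. One caution: in a basis of this size each partner borrows the other's basis functions once the two are close, which lowers the complex and the transition state by a few kcal/mol against the separated molecules (basis-set superposition).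

Where does the step lead, once past the saddle point? The path has a reaction energy of -23.9 kcal/mol in electronic energy between the minima at the two ends of the path at ωB97M-V/def2-TZVP//B3LYP-D3(BJ)/def2-SVP in the gas phase. The step shows a reaction energy of -16.9 kcal/mol in electronic energy between the minima at the two ends of the path at B3LYP-D3(BJ)/def2-SVP in the gas phase.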